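Put this structure on the board and look at it with me. The forecaster thought of a ring falling apart: a concerted retro-cycloaddition that would throw off carbon dioxide and leave an aryl nitrile sulfide.

What are you looking at? The reactant, `C[Si](C)(C)c1ccc(-[c:6]2[n:8][s:9][c:3](=O)[o:5]2)cc1`, carries a five-membered ring made of C6, N8, S9, C3 and O5. C6 bears the aryl ring with its para trimethylsilyl group, and C3 bears the carbonyl oxygen outside the ring. Two ring bonds break, C6-O5 and S9-C3. C6-N8 ends as the triple bond of `C[Si](C)(C)c1ccc(C#[N+][S-])cc1`, and C3-O5 ends as a double bond of `O=C=O`.

Which of the two breaking bonds should give way more easily? The forecaster reasoned that S9-C3 would be the weak link of the ring as a long acyl-sulfur bond. It argued that C6-O5 would resist somewhat with its partial double-bond character. The forecaster guessed a stretched length for each of the two bonds at the transition state.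

And the look of that transition state? The forecaster reasoned that bond breaking would be under way while the products would still be unformed, and it concluded that the transition state would be central.

How high should the pass be? The forecaster expected two opposing pulls on the energy. Stable, linear carbon dioxide and the new triple bond should help the fragmentation, while the reactive dipole should cost energy. The forecaster judged the height of the barrier from that balance, and it assumed that such ring openings would need heating.

Now turn to the calculation. Before we talk about energies, note that the level is B3LYP-D3(BJ)/def2-TZVP//B3LYP-D3(BJ)/def2-SVP in the gas phase and the energies are given in enthalpy, unless something else is named; a barrier is counted from the reactant at its lowest located minimum. Where do the two sides of the reaction stand? The fragmentation comes with a 10.1 kcal/mol reaction energy in enthalpy between the separate, relaxed molecules of the two sides at B3LYP-D3(BJ)/def2-TZVP//B3LYP-D3(BJ)/def2-SVP in the gas phase. And the pass itself? The computed path has a barrier in enthalpy above the reactant at its lowest located minimum at B3LYP-D3(BJ)/def2-TZVP//B3LYP-D3(BJ)/def2-SVP in the gas phase that comes to 31.4 kcal/mol. The blind forecast of 32.0 kcal/mol for the barrier in enthalpy above the reactant at its lowest located minimum at B3LYP-D3(BJ)/def2-TZVP//B3LYP-D3(BJ)/def2-SVP in the gas phase came out 0.6 kcal/mol too high, which counts as a hit.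

Next, go to the bonds that break, and take the carbon-oxygen bond on its own. The optimised structures have C6-O5 measuring 1.37 Å at the reactant end of the path and C6-O5 measuring 2.05 Å at the transition state. The forecast of 1.95 Å for C6-O5 came out 0.10 Å too short, which counts as a hit.

Then look at the sulfur side of the ring. Here the calculation has S9-C3 measuring 1.79 Å at the reactant end of the path and S9-C3 measuring 2.19 Å at the transition state. The forecast of 2.35 Å for S9-C3 came out 0.16 Å too long.

How far has each bond come on its way? To follow that, note that by bond order is meant the Wiberg bond order in the IAO basis, by charge the IAO charge, at B3LYP-D3(BJ)/def2-SVP. The two breaking bonds appear as C6-O5 with a bond order of 0.27 at the transition state and S9-C3 with a bond order of 0.52. In terms of progress, C6-O5 stands at 74% of its change in bond order, and S9-C3 stands at 50% of its change in bond order. The forecaster's guess that S9-C3 would give way more easily than C6-O5 does not hold.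

Which of them moves off sooner? Along the path C6-O5 changes before S9-C3. How many stages do you see? The path has a single stage.

Now take the pair of bonds that stay with the fragments. The saddle point has C6-N8 with a bond order of 2.22 at the transition state and C3-O5 with a bond order of 1.55.

What do the atoms at the breaking bonds carry? On the sulfur, the calculation has 0.35 e on S9 at the reactant end of the path and 0.11 e on S9 at the transition state. The ring oxygen has -0.30 e on O5 at the reactant end of the path and -0.43 e on O5 at the transition state. Its carbon neighbour has 0.37 e on C3 at the reactant end of the path and 0.52 e on C3 at the transition state.

Two numbers bring you back to the look of the transition state. The saddle point has a synchronicity of 0.81 at the transition state, and the two breaking bonds have made 62% of their change in bond order on average at the transition state. The blind forecast that the transition state would be central does not hold: this is a late transition state. For steps of this kind the more reliable ωB97M-V/def2-TZVP puts the barrier about 8 kcal/mol higher than B3LYP-D3(BJ)/def2-TZVP does. For steps of this kind ωB97M-V/def2-TZVP puts the reaction energy about 10 kcal/mol higher than B3LYP-D3(BJ)/def2-TZVP does, which would make it about +20 kcal/mol in enthalpy for this step.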